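The bonds to be made and broken go by the atom labels of the reaction as drawn: `CC(C)[C:5](C(C)C)=[C:4]=O.C[C:9]#[CH:1]>>CC(C)[C:5]1(C(C)C)[C:4](=O)[C:9](C)=[CH:1]1`. The step drawn here, read from left to right, is a [2+2] cycloaddition of a ketene with an alkyne to a cyclobutenone.

Two bonds have to be made, C5-C1 and C4-C9, and no bond breaks outright. C5-C4 drops to a single bond, and C9-C1, a triple bond in the alkyne, becomes a double bond in the ring.

The first molecule, `CC(C)[C:5](=[C:4]=O)C(C)C`, is a disubstituted ketene. Its two cumulated double bonds run from C5 through C4 to the oxygen. C5 stands at the end of that chain and bears two isopropyl groups, and it carries no hydrogen. C4 is the central carbon, doubly bonded to C5 on one side and to the oxygen on the other.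

The second molecule, `[CH:1]#[C:9]C`, is propyne. C1 is its terminal carbon and bears one hydrogen, and C9 is its internal carbon and bears the methyl group. The labels pair the atoms across the two molecules: C5 with C1, and C4 with C9. Neither reactant holds a ring, and neither carries a formal charge.

What is new in the product, `C[C:9]1=[CH:1][C:5](C(C)C)(C(C)C)[C:4]1=O`, is a four-membered carbocycle of C5, C4, C9 and C1. C5 is now a quaternary ring carbon that holds both isopropyl groups. C4 is a ring carbonyl carbon between C5 and C9, and the ring double bond joins C9, with its methyl group, to C1, with its hydrogen.

Gas phase, electronic energies, barriers from the separated molecules; the geometries come from B3LYP-D3(BJ)/def2-SVP. Between B3LYP/def2-SVP and B3LYP-D3(BJ)/def2-SVP this step's barrier moves by -8.1 kcal/mol: from 35.5 kcal/mol to 27.4 kcal/mol. For that change the class's median is -6.5 kcal/mol over 51 steps computed alike; eight of ten lie between -8.1 kcal/mol and -4.7 kcal/mol; this step lies at the lower edge of that span. In eight of ten or more of these steps the class's median, added to the barrier at B3LYP/def2-SVP, gave the barrier at B3LYP-D3(BJ)/def2-SVP to within 1.8 kcal/mol: on a next step of the class computed alike allow for that much. This step's own sum, 29.0 kcal/mol, misses its barrier at B3LYP-D3(BJ)/def2-SVP by 1.6 kcal/mol: within the allowance; without the median added the miss is 8.1 kcal/mol; this step is itself among the 51 steps counted.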